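`C/[N+:5]([CH2-:9])=[CH:4]\[C:8](C)=O.C[C:6]#[C:7]CC#N`

What does swapping the cyanomethyl group on C7 for a difluoromethyl group do to the barrier of this ring closure?

Let us begin with the drawing, `C/[N+:5]([CH2-:9])=[CH:4]\[C:8](C)=O.C[C:6]#[C:7]CC#N>>C[N:5]1[CH2:9][C:6](C)=[C:7](CC#N)[C@@H:4]1[C:8](C)=O`. One molecule, `[CH2-:9]/[N+:5](C)=[CH:4]/[C:8](C)=O`, has N5 between the methylene end C9 and C4, and C4 carries an acetyl group. The other is an alkyne, `C[C:6]#[C:7]CC#N`, with a methyl group on C6 and the cyanomethyl group on C7. The second member uses the alkyne `C[C:6]#[C:7]C(F)F`, where C7 carries the difluoromethyl group and all else stays as drawn. Two bonds form, C4-C7 and C9-C6. The product `C[C:8](=O)[C@H:4]1[C:7](CC#N)=[C:6](C)[CH2:9][N:5]1C` contains a five-membered ring with one nitrogen. The one change sits directly on C7, an atom of a forming bond.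

Now, what might one think before any calculation? The forecaster assumed that the alkyne would be the electron-poor one of the pair. The forecaster reasoned that neither group would conjugate with the triple bond, and that both would act by induction. It reasoned that anything lowering the alkyne's empty orbital would lower the barrier. The forecaster argued that two fluorines beside C7 would pull harder than a cyano group one carbon removed. The forecaster concluded that the difluoromethyl member should have the lower barrier, and it guessed how wide the gap would be.

The setting, unless another is named: electronic energy, ωB97M-V/def2-TZVP//B3LYP-D3(BJ)/def2-SVP, the gas phase, with a barrier measured from the complex of the two partners. On direction, the blind forecast that the difluoromethyl member would have the lower barrier holds: the barrier in electronic energy above the complex of the two partners at ωB97M-V/def2-TZVP//B3LYP-D3(BJ)/def2-SVP in the gas phase for the cyanomethyl member, 13.1 kcal/mol, is higher than that for the difluoromethyl member, 9.8 kcal/mol. The blind forecast of 1.5 kcal/mol for the gap by which the difluoromethyl member would lie below the other, both barriers taken in electronic energy above the complex of the two partners at ωB97M-V/def2-TZVP//B3LYP-D3(BJ)/def2-SVP in the gas phase, came out 1.8 kcal/mol too small, which counts as a hit. Member against member, the barrier in electronic energy above the complex of the two partners at ωB97M-V/def2-TZVP//B3LYP-D3(BJ)/def2-SVP in the gas phase of the difluoromethyl member lies 3.3 kcal/mol below that of the cyanomethyl member.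

Next come the two transition states. The bond to ask about is C4-C7, the new bond on the carbon that holds the group, and then C9-C6 at the other alkyne carbon. C9-C6 at the transition state of the cyanomethyl member, 2.28 Å, is shorter than C4-C7, 2.51 Å. Turning to the other alkyne, C9-C6 at the transition state of the difluoromethyl member, 2.31 Å, is shorter than C4-C7, 2.52 Å.

To say how far a bond has come we need bond orders, and the bond orders are of Wiberg's kind, in the IAO basis, at B3LYP-D3(BJ)/def2-SVP. With those in hand, the two members are about the same in the C4-C7 distance, the C9-C6 distance, the share of its change in bond order that C4-C7 has made and the share of its change in bond order that C9-C6 has made, all at the transition state. The transition state is early in both members.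

Where does the step end, once the ring is closed? The reaction energy in electronic energy between the minima at the two ends of the path at ωB97M-V/def2-TZVP//B3LYP-D3(BJ)/def2-SVP in the gas phase for the cyanomethyl member, -64.5 kcal/mol, is higher than that for the difluoromethyl member, -65.9 kcal/mol.

One more pair of barriers is worth setting side by side. The cyanomethyl member has a barrier of 12.4 kcal/mol in electronic energy above the complex of the two partners at B3LYP-D3(BJ)/def2-SVP in the gas phase for the cyanomethyl member. The difluoromethyl member has a barrier of 9.1 kcal/mol in electronic energy above the complex of the two partners at B3LYP-D3(BJ)/def2-SVP in the gas phase for the difluoromethyl member.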